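`CC(=O)[N-:2]/[N+:5](C)=[N:9]/C.C[Se][CH:4]=[CH2:6]`

Question: which bonds change in the step below, and what does the shift of its barrier say for a further step of its class?

An acetyl group sits on N2, one methyl group on N5 and another on N9, and on the alkene a methylseleno group sits on C4, while C6 is a methylene end: `CC(=O)[N-:2]/[N+:5](C)=[N:9]/C.C[Se][CH:4]=[CH2:6]>>C[Se][C@@H:4]1[N:2](C(C)=O)[N:5](C)[N:9](C)[CH2:6]1`. As drawn, from left to right, this step is a 1,3-dipolar cycloaddition of an azimine to an alkene.

The azimine is an open chain of three nitrogens, with a formal negative charge on N2, a formal positive charge on N5 and a double bond between N5 and N9. The alkene has its double bond between C4 and C6, with one hydrogen on C4 and two on C6. Two bonds form: N2-C4 joins the nitrogen bearing the acetyl group to the carbon bearing selenium, and N9-C6 joins a methylated nitrogen to the methylene end. N9-N5 drops to a single bond, and C6-C4 drops to a single bond. The product is a saturated ring of five atoms, three nitrogens in a row and two carbons, and it carries no formal charges. C4 is a stereocentre in the product.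

A solvent model enters by single points alone, on the geometries optimised in the gas phase; every barrier is taken from the separated molecules; the level is B3LYP-D3(BJ)/def2-SVP throughout, and the kind of energy is electronic. This step's barrier is 6.5 kcal/mol in a conductor-like polarizable continuum model of acetonitrile and 5.3 kcal/mol in the SMD (solvation model based on density) continuum model of acetonitrile: a change of -1.2 kcal/mol. Among the steps counted for the class, 224 in all, the median of the shifts is -0.7 kcal/mol, and -1.2 kcal/mol to -0.3 kcal/mol is the span of eight in ten; this step is one of the counted; it lies at the lower edge of that span. With a further step of the class in view, to get the barrier in the SMD model of acetonitrile, take 0.7 kcal/mol off the one in the conductor-like model of acetonitrile, plus or minus 0.5 kcal/mol, the span's greatest distance from the median; no error of a continuum model is in that margin, only the spread of the shift; at 0.5 kcal/mol the margin is over half of the median's 0.7 kcal/mol: the rule says which way the barrier shifts rather than how far. Carried out on this step, the rule gives 6.5 kcal/mol less 0.7 kcal/mol, that is 5.8 kcal/mol; computed in the SMD model of acetonitrile, the barrier is 5.3 kcal/mol, a distance of 0.5 kcal/mol, inside the margin; without the 0.7 kcal/mol of the rule the gap is 1.2 kcal/mol. On the same geometries the more reliable ωB97M-V/def2-TZVP puts this step's gas-phase barrier 7.3 kcal/mol higher than B3LYP-D3(BJ)/def2-SVP does.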